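`C1CC1[N+:6](=[CH2:4])[O-:8].N#C/[CH:1]=[CH:7]\C#N`

What does the group on N6 do to the barrier and to the transition state when a dipole adds across the alkene `N#C/C=C\C#N`?

The single change is that group: cyclopropyl in `C1CC1[N+:6](=[CH2:4])[O-:8]`, ethyl in `CC[N+:6](=[CH2:4])[O-:8]`. Both groups are attached to N6 through a carbon; in the cyclopropyl member that carbon belongs to a three-membered ring, and in the ethyl member it belongs to an open chain. For the cyclopropyl member the step as drawn is `C1CC1[N+:6](=[CH2:4])[O-:8].N#C/[CH:1]=[CH:7]\C#N>>N#C[C@H:1]1[CH2:4][N:6](C2CC2)[O:8][C@H:7]1C#N`, and the labels on the reacting atoms carry over to the ethyl member. C4 and O8 are the two ends of the dipole, C1 and C7 are the two alkene carbons, and each alkene carbon bears a cyano group. Two bonds form, C4-C1 and O8-C7, and a five-membered ring closes. C4-N6 drops to a single bond, and so does C1-C7. The dipole as drawn has a formal positive charge on N6 and a formal negative charge on O8, and the drawn product has neither. The varied group therefore sits on an atom that receives neither new bond, next to both atoms of the dipole that do.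

Two questions are open. How high is the barrier with each group, and what happens to the two new bonds at the transition state?

For the energies, what follows is electronic energy at ωB97M-V/def2-TZVP on geometries from B3LYP-D3(BJ)/def2-SVP in the gas phase, with each barrier counted from the separated molecules, wherever nothing else is named. Going from the ethyl member to the cyclopropyl member raises the barrier in electronic energy above the separated molecules at ωB97M-V/def2-TZVP//B3LYP-D3(BJ)/def2-SVP in the gas phase by 1.6 kcal/mol, from 4.7 kcal/mol to 6.3 kcal/mol.

Now the transition states. In each member the reacting atoms form a ring of five atoms, endo with cyano as the reference group. For what comes next, the bond orders are of Wiberg's kind, in the IAO basis and the charges are IAO charges, at B3LYP-D3(BJ)/def2-SVP. Take the new carbon-carbon bond, C4-C1. C4-C1 at the transition state of the cyclopropyl member, 2.01 Å, is shorter than that bond at the transition state of the ethyl member, 2.09 Å. The other new bond is O8-C7, at the oxygen end of the dipole. O8-C7 at the transition state of the cyclopropyl member, 2.12 Å, is longer than that bond at the transition state of the ethyl member, 2.02 Å. Within the cyclopropyl member, at the transition state of the cyclopropyl member, C4-C1 is further along than O8-C7. Along the path, the transition state is central in both members.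

What charge sits on the reacting atoms? For the two ends of the dipole, the two members are about the same in the charge on C4 and the charge on O8, all at the transition state. The alkene carbons are the contrast: the charge on C1 at the transition state of the ethyl member, -0.21 e, is more negative than that at the transition state of the cyclopropyl member, -0.18 e, and the charge on C7 at the transition state of the ethyl member, -0.10 e, is more positive than that at the transition state of the cyclopropyl member, -0.13 e.

Where does the step end? Both members end in the closed five-membered ring, and the reaction energy in electronic energy between the separate, relaxed molecules of the two sides at ωB97M-V/def2-TZVP//B3LYP-D3(BJ)/def2-SVP in the gas phase for the cyclopropyl member, -31.6 kcal/mol, is lower than that for the ethyl member, -30.4 kcal/mol.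

And the C4-C1 distance at the transition state, set beside the barrier?

In this pair the lower barrier in electronic energy above the separated molecules at ωB97M-V/def2-TZVP//B3LYP-D3(BJ)/def2-SVP in the gas phase goes with the longer C4-C1 distance at the transition state.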